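At the reactant end of the path, before any bond has started to change, the molecule is the cyclobutene `CC(C)C[C@H]1C=CC1`, a neutral hydrocarbon of eight carbon atoms with one four-membered ring. Written with labels on the reacting atoms, the step is `CC(C)C[C@H:1]1[CH:6]=[CH:2][CH2:5]1>>CC(C)C/[CH:1]=[CH:6]\[CH:2]=[CH2:5]`. The step drawn here, read from left to right, is an electrocyclic ring opening of a cyclobutene. In the reactant the ring runs from C1 to C6, on to C2, on to C5 and back to C1. C6 and C2 are the two alkene carbons of the ring, joined by its double bond, and each carries one hydrogen. C1 and C5 are the two saturated ring carbons, joined by a single bond. C1 carries one hydrogen and the isobutyl side chain, and it is the one stereocentre of the reactant. C5 is a methylene carbon with two hydrogens and no substituent. The side chain is attached to C1 through its own methylene carbon, and that carbon is bonded to a methine carbon with two methyl groups. This chain is the only substituent on the ring, and it holds no heteroatom.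

Between the two ends of the step, C1-C5 breaks. No pair of atoms that is unbonded in the reactant becomes bonded, so C1, C6, C2 and C5 remain linked in that order as an open chain. C1-C6 rises to a double bond, and C2-C5 rises to a double bond. C6-C2 drops to a single bond. Four bonds change in all: one breaks and three change their order. The product `[CH2:5]=[CH:2]/[CH:6]=[CH:1]\CC(C)C` is an open-chain conjugated diene with the same eight carbon atoms. C5 is now its terminal methylene, C2 and C6 are the inner carbons of the diene, and C1 is the alkene carbon at the other end, carrying the isobutyl side chain and one hydrogen. The C1-C6 double bond is drawn cis, with the side chain on C1 and the atom C2 on C6 on the same side. The side chain stays on C1 throughout, and the hydrogen count of each reacting carbon is the same on both sides: one on C1, C6 and C2, two on C5.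

At B3LYP-D3(BJ)/def2-SVP in the gas phase: electronic energies, counted from the minimum at the reactant end of the path; a bond's progress is the share made of its change in Wiberg bond order between the path's two ends. 37.5 kcal/mol up to the saddle point, -10.3 kcal/mol from end to end of the path. The saddle point in numbers: C1-C5 2.19 Å (bond order 0.59). At the saddle point the breaking bond has come 44% of its way; its class, 210 steps computed alike, has a median of 45%, with eight of ten from 41% to 49%: this step lies inside that span. Of these steps the half with a reaction energy of -9.5 kcal/mol or under has its saddle points at a median of 46%, the other half at 43%: 3 points apart, the more downhill half the further along, but step by step no tie bears it out (a correlation of +0.08 between reaction energy and progress): in this class the two halves do not part clearly; this step is of the more downhill half. Three classes computed alike, in the order of their median reaction energies, each with that median and with the median of how far the bonds have come at its saddle points: 123 steps of the kind a 1,3-dipolar cycloaddition of an azomethine ylide to an alkyne: -67.2 kcal/mol, 21%; 54 steps of the kind a ring closure of an alpha-diazoimine to a 1,2,3-triazole: -22.4 kcal/mol, 20%; this step's own class, 210 steps: -9.5 kcal/mol, 45%. Eight of ten or more of the steps of this step's class keep within 4 points of its median; allow for as much on a next step of the class.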